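The bonds to make and break can all be read from the labels of `Fc1ccc([C:6](=[O:3])[N-:7][N+:5]#[C:1]c2ccccc2)cc1>>Fc1ccc(-[c:6]2[o:3][c:1](-c3ccccc3)[n:5][n:7]2)cc1`. The step drawn here, read from left to right, is a ring closure of an N-acyl nitrile imine to a 1,3,4-oxadiazole. Start with the new bond: C1-O3 forms. Nothing on the list breaks as drawn, and every other change is a change of order between atoms that stay bonded. C6-O3 drops to a single bond. C1-N5 drops from a triple bond to a double bond. N7-C6 rises to a double bond. Now the atoms of the reactant, `[O:3]=[C:6]([N-:7][N+:5]#[C:1]c1ccccc1)c1ccc(F)cc1`. C6 is the carbonyl carbon: it holds O3 by a double bond, it holds N7 by a single bond, and it bears a phenyl ring with fluorine para to C6. N7 carries a formal negative charge and is bonded to N5. N5 carries a formal positive charge and is triply bonded to C1. C1 bears a plain phenyl ring with no substituent. The two formal charges cancel, so the molecule is neutral overall. The stretch O3, C6, N7, N5, C1 has O3 and C1 at its ends, so C1-O3 closes a ring. No hydrogen moves and no atom leaves, so the two sides of the reaction are isomers. The product `Fc1ccc(-[c:6]2[n:7][n:5][c:1](-c3ccccc3)[o:3]2)cc1` has a five-membered ring of one oxygen, two nitrogens and two carbons, and it has no formal charges. C1 now bears O3, N5 and the plain phenyl ring, and C6 bears O3, N7 and the fluorinated ring. Geometries from B3LYP-D3(BJ)/def2-SVP; on them electronic energies in the gas phase, barriers from the reactant at its lowest located minimum. Between M06-2X/def2-TZVP and ωB97M-V/def2-TZVP this step's barrier moves by -3.3 kcal/mol: from 8.5 kcal/mol to 5.2 kcal/mol. For that change the class's median is -3.3 kcal/mol over 49 steps computed alike; eight of ten lie between -3.6 kcal/mol and -3.2 kcal/mol; this step lies inside that span. Add the class's median to a barrier at M06-2X/def2-TZVP: in eight of ten or more of these steps the sum lay within 0.3 kcal/mol of the barrier at ωB97M-V/def2-TZVP; on a next step of the class allow for as much. For this step too the sum came within the allowance: 5.2 kcal/mol, 0.0 kcal/mol from its barrier at ωB97M-V/def2-TZVP; without the median added the miss is 3.3 kcal/mol; this step is itself among the 49 steps counted.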